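What exactly changes, atom by atom, in this step: `COC(=O)[N-:8][N+:2](C)=[CH2:1].Br[C:3]#[CH:6]>>COC(=O)[N:8]1[N:2](C)[CH2:1][CH:6]=[C:3]1Br`?

As drawn, from left to right, this step is a 1,3-dipolar cycloaddition of an azomethine imine to an alkyne.

Start with what sits at the reacting atoms of `[CH2:1]=[N+:2](C)[N-:8]C(=O)OC`. C1 is a methylene end, carrying two hydrogens and joined by a double bond to N2. N2 carries a methyl group and a formal positive charge, and a single bond joins it to N8. N8 carries a formal negative charge and a methoxycarbonyl group. In the other molecule, `[CH:6]#[C:3]Br`, a triple bond joins two carbons: C3 carries bromine and C6 carries hydrogen.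

Now pair the ends. C1 meets C6, and the new bond C1-C6 forms. N8 meets C3, and the new bond N8-C3 closes the ring. C1-N2 drops to a single bond. C6-C3 drops from a triple to a double bond, the one double bond of the ring. The product, `COC(=O)[N:8]1[C:3](Br)=[CH:6][CH2:1][N:2]1C`, is a neutral molecule with a ring of five members, and the formal charges on N2 and N8 are gone.

Every barrier is taken from the separated molecules; no structure was relaxed in a solvent model: each such model acts on the gas-phase geometries as they are; all barriers rest on electronic energies from B3LYP-D3(BJ)/def2-SVP. This step's barrier stands at 5.1 kcal/mol in the gas phase and at 6.3 kcal/mol in a conductor-like polarizable continuum model of toluene: the change of medium shifts the barrier by +1.2 kcal/mol. With 187 steps of this class counted, the barrier shifts by a median of +1.7 kcal/mol, in eight of ten steps by +1.0 kcal/mol to +3.0 kcal/mol; this step, itself counted, lies within that span. As for a further step of this class, add 1.7 kcal/mol to its barrier in the gas phase to estimate the one in the conductor-like model of toluene, the margin being 1.3 kcal/mol (so far does the span reach from its median); the margin is as wide as the shift scatters in the class and says nothing of a model's accuracy; the margin of this class is larger than half of its median shift (1.3 kcal/mol against 1.7 kcal/mol): in eight of ten counted steps the barrier shifts the same way, by +1.0 kcal/mol at one end and +3.0 kcal/mol at the other. With this step's own numbers the rule reads 5.1 kcal/mol plus 1.7 kcal/mol, or 6.8 kcal/mol; the calculation in the conductor-like model of toluene gives 6.3 kcal/mol, a distance of 0.5 kcal/mol, inside the margin; with nothing added the gap would be 1.2 kcal/mol.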